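`C=[C:4]([O:6][CH:5]=O)[NH:1]N`

Which of the bonds N1-C5, C5-O6, N1-C4 and C4-O6 have to be made and which broken in `C=[C:4]([O:6][CH:5]=O)[NH:1]N>>C=[C:4]=[O:6].N[NH:1][CH:5]=O`? This step is classed by the bonds that change in it: a carbon-nitrogen bond forms, a carbon-nitrogen bond breaks, a carbon-oxygen bond breaks and a carbon-oxygen single bond becomes a double bond; the other members are steps that start from one molecule, taken from two public data sets and computed anew, that share this pattern. The class takes in which changing bonds share an atom and leaves out all else in a structure; in size the members go up to 10 non-hydrogen atoms.

What is the reactant? The molecule `C=[C:4]([NH:1]N)[O:6][CH:5]=O` is built on C4. This carbon carries a methylene end through a double bond, and its two other bonds run to N1 and O6. N1 bears one hydrogen and a terminal amino group. O6 links C4 to C5, the carbon of a formyl group, which has one hydrogen and a doubly bonded oxygen on it.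

What changes at these atoms? N1-C5 is the new bond. C5-O6 breaks, N1-C4 breaks, and C4-O6 rises to a double bond. At the saddle point the reacting atoms N1, C4, O6 and C5 form a ring of four atoms.

What comes out? The one molecule gives two. One is the ketene `C=[C:4]=[O:6]`, in which C4 bears two double bonds, one to the methylene end and one to O6, and O6 bears C4 alone. The other is formylhydrazine, `N[NH:1][CH:5]=O`, in which the formyl carbon C5 now stands on N1.

One level throughout, B3LYP-D3(BJ)/def2-SVP, gas phase, geometries and harmonic frequencies included; in this class one molecule passes through the saddle point; each barrier is taken from the minimum at the reactant end of the path. A barrier with zero-point energy is the electronic barrier plus the change in the energy that vibrations retain at absolute zero. In electronic energy the barrier is 27.9 kcal/mol, with zero-point energy 27.3 kcal/mol: this step's correction comes to -0.6 kcal/mol. Among 123 steps of this class the correction runs from -2.9 kcal/mol to -1.2 kcal/mol in four cases of five, with -1.9 kcal/mol as its median; the step told here lies over that range. Taking 1.9 kcal/mol off the electronic barrier of each of these steps gave the one with zero-point energy to within 1.0 kcal/mol in at least four cases in five: the margin to keep. 27.9 kcal/mol less 1.9 kcal/mol leaves 26.0 kcal/mol; computed: 27.3 kcal/mol; the gap, 1.3 kcal/mol, lies outside the margin.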